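`CO[C:1]1=[N:8][C@H:9](COC(C)=O)[CH2:6]1`

Four bonds are in play here, C6-C9, C6-C1, N8-C9 and C1-N8, and the step as drawn shows where each one stands: `CO[C:1]1=[N:8][C@H:9](COC(C)=O)[CH2:6]1>>CO[C:1](/[N:8]=[CH:9]/COC(C)=O)=[CH2:6]`. The starting material is a four-membered ring with one carbon-nitrogen double bond. C1 carries a methoxy group, C9 carries the acetoxymethyl side chain, and C6 is the ring methylene. C6-C9 breaks, which opens the ring. C6-C1 rises to a double bond, N8-C9 rises to a double bond, and C1-N8 drops to a single bond. What comes out is the open chain `[CH2:6]=[C:1](/[N:8]=[CH:9]/COC(C)=O)OC`, with the methoxy group on C1 and C6 as a methylene end. As drawn, from left to right, this step is a four-electron ring opening of a 1-azetine.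

A chemist planning around this ring wants a few plain answers. How high is the climb to the saddle point? Which figure is that climb, given that energy can be counted in several ways? How far does it move when the method changes on the same structures? And what separates the ring from the open chain in energy?

Before any numbers, the ground rules: the level is ωB97M-V/def2-TZVP//B3LYP-D3(BJ)/def2-SVP in the gas phase and the energies are given in electronic energy, unless something else is named; a barrier is counted from the reactant at its lowest located minimum. For this ring opening the calculation finds a 39.3 kcal/mol barrier in electronic energy above the reactant at its lowest located minimum at ωB97M-V/def2-TZVP//B3LYP-D3(BJ)/def2-SVP in the gas phase.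

That is the starting figure, and the other terms come in one at a time. With zero-point energy included, the step stands at a 37.0 kcal/mol barrier in electronic energy with zero-point energy above the reactant at its lowest located minimum at ωB97M-V/def2-TZVP//B3LYP-D3(BJ)/def2-SVP in the gas phase. Checked on the method that made the geometries, going from electronic energy to electronic energy with zero-point energy at B3LYP-D3(BJ)/def2-SVP in the gas phase lowers the barrier, counted from the reactant at its lowest located minimum, by 2.3 kcal/mol. Enthalpy is next, with a 37.0 kcal/mol barrier in enthalpy above the reactant at its lowest located minimum at ωB97M-V/def2-TZVP//B3LYP-D3(BJ)/def2-SVP in the gas phase. Back on that method, going from electronic energy to enthalpy at B3LYP-D3(BJ)/def2-SVP in the gas phase lowers the barrier, counted from the reactant at its lowest located minimum, by 2.2 kcal/mol.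

The next figure is the one a chemist links to the rate of a step: the height of the pass once heat and the spread of motions at a given temperature are counted in. Taken harmonically, the climb comes to a 36.8 kcal/mol barrier in free energy (harmonic, 1 atm) above the reactant at its lowest located minimum at ωB97M-V/def2-TZVP//B3LYP-D3(BJ)/def2-SVP in the gas phase. On the method behind the geometries, going from electronic energy to free energy (harmonic, 1 atm) at B3LYP-D3(BJ)/def2-SVP in the gas phase lowers the barrier, counted from the reactant at its lowest located minimum, by 2.5 kcal/mol. Treating the low modes after Grimme brings a 36.8 kcal/mol barrier in free energy (low modes after Grimme, 1 atm) above the reactant at its lowest located minimum at ωB97M-V/def2-TZVP//B3LYP-D3(BJ)/def2-SVP in the gas phase. The matching shift is this: going from electronic energy to free energy (low modes after Grimme, 1 atm) at B3LYP-D3(BJ)/def2-SVP in the gas phase lowers the barrier, counted from the reactant at its lowest located minimum, by 2.4 kcal/mol. Changing the standard state leaves us with a 36.8 kcal/mol barrier in free energy (harmonic, 1 M) above the reactant at its lowest located minimum at ωB97M-V/def2-TZVP//B3LYP-D3(BJ)/def2-SVP in the gas phase, and beside it stands a 36.8 kcal/mol barrier in free energy (low modes after Grimme, 1 M) above the reactant at its lowest located minimum at ωB97M-V/def2-TZVP//B3LYP-D3(BJ)/def2-SVP in the gas phase.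

Now hold the structures still and change only the method. Keeping the structures of the saddle point and of the minima on both sides as B3LYP-D3(BJ)/def2-SVP gave them, the barrier in electronic energy above the reactant at its lowest located minimum in the gas phase is 35.7 kcal/mol at B3LYP-D3(BJ)/def2-SVP, 36.5 kcal/mol at B3LYP-D3(BJ)/6-31G(d), 34.5 kcal/mol at B3LYP-D3(BJ)/def2-TZVP, 38.1 kcal/mol at PBE0-D3(BJ)/def2-TZVP and 39.3 kcal/mol at ωB97M-V/def2-TZVP. Taking those one by one, set against B3LYP-D3(BJ)/def2-SVP, B3LYP-D3(BJ)/6-31G(d)//B3LYP-D3(BJ)/def2-SVP moves the barrier, counted from the reactant at its lowest located minimum, by 0.9 kcal/mol, which counts as about the same, both in electronic energy in the gas phase. Next, set against B3LYP-D3(BJ)/def2-SVP, B3LYP-D3(BJ)/def2-TZVP//B3LYP-D3(BJ)/def2-SVP lowers the barrier, counted from the reactant at its lowest located minimum, by 1.2 kcal/mol, both in electronic energy in the gas phase. Then, set against B3LYP-D3(BJ)/def2-SVP, PBE0-D3(BJ)/def2-TZVP//B3LYP-D3(BJ)/def2-SVP raises the barrier, counted from the reactant at its lowest located minimum, by 2.5 kcal/mol, both in electronic energy in the gas phase.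

That leaves the other end of the path, the open chain against the ring. The step has a 6.2 kcal/mol reaction energy in electronic energy between the minima at the two ends of the path at B3LYP-D3(BJ)/def2-SVP in the gas phase. The step also has a 10.2 kcal/mol reaction energy in electronic energy between the minima at the two ends of the path at ωB97M-V/def2-TZVP//B3LYP-D3(BJ)/def2-SVP in the gas phase.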